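`[C@]123[C:4](=[CH2:2])C(=O)[C@H](C[C@H]4[C@]56[C@@H](CC4=O)[C@H](CC[C@@H]5C)C(C6)(C)C)[C@H]3[C@H](CC[C@@H]2C)C(C)(C)C1.[C:9](F)(F)F`

How far apart do C2 and C9 stand at the transition state of this step, and what is the barrier? The step is drawn as `[C@]123[C:4](=[CH2:2])C(=O)[C@H](C[C@H]4[C@]56[C@@H](CC4=O)[C@H](CC[C@@H]5C)C(C6)(C)C)[C@H]3[C@H](CC[C@@H]2C)C(C)(C)C1.[C:9](F)(F)F>>[C@@]123CC(C)([C@H]([C@@H]2CC([C@H]3C[C@H]2C([C:4]([CH2:2][C:9](F)(F)F)[C@@]34[C@@H]2[C@H](CC[C@@H]4C)C(C)(C)C3)=O)=O)CC[C@@H]1C)C`. The change drawn is an addition of a carbon radical to the unsubstituted end of an alkene that bears a carbonyl group. In the substrate, C2 is the methylene carbon and carries two hydrogen atoms, and a double bond joins it to C4. C4 has two further neighbours: the carbon of a carbonyl group and a quaternary ring carbon. A second carbonyl group stands in the other ring system, joined to this one through a methylene link. In the trifluoromethyl radical, C9 bears three fluorine atoms and the unpaired electron. One bond forms, C2-C9, and C2-C4 turns into a single bond. In the product, C2 sits between C4 and the new trifluoromethyl group, and C4, next to the carbonyl group, is the radical centre.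

What separates the two carbons of the forming bond at the transition state, and what has happened to the alkene bond there? The optimised structures place C2 and C9 at a C2-C9 distance of 2.58 Å at the saddle, set beside C2-C9 at 1.51 Å at the path's end. For the alkene carbons, the calculation finds C2-C4 at 1.33 Å in the path's first minimum, a C2-C4 distance of 1.33 Å in the transition structure and a C2-C4 distance of 1.49 Å at the path's end.

Now the energies: the measure is gas-phase electronic energy, from the partners' complex. The neural network potential OrbMol v2 yielded both energies and geometries. How high is the climb for this addition? The step has a 2.2 kcal/mol barrier. And where does the step end? On the product side stands a -44.8 kcal/mol reaction energy, from the first minimum to the last. The start is one located arrangement of the partners, in one conformer, which need not be the lowest. The potential stands in for ωB97M-V with def2-TZVPD.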